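In `[Cl:1][C:3][Cl:6]` the carbon C3 carries two chlorine atoms, Cl1 and Cl6, and nothing else; its partner `[CH:9]#[CH:7]` offers two carbons, C9 and C7, each with one hydrogen and joined by a triple bond. In the product `[Cl:1][C:3]1([Cl:6])[CH:9]=[CH:7]1` C3 is bonded to both of them, so a three-membered ring closes. C3-C9 forms and C3-C7 forms in the same step, and C9-C7 drops to a double bond.

The forecaster reasoned that the lone pairs of the chlorine atoms feed the empty orbital on the carbene carbon and steady it. It reasoned that this support would have to be given up as the new bonds form, so that a real barrier should appear. The forecaster thought the alkyne a tighter keeper of its pi electrons than an alkene, which should add to the climb. For the reaction energy the forecaster argued that two sigma bonds would be won for one pi bond. It expected the tension of the small unsaturated ring and the lost support from chlorine to take back a good part of that release.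

A convention comes before any energy: barriers are counted from the separated molecules; unless something else is named they are given in electronic energy, in the gas phase, at ωB97M-V/def2-TZVP//B3LYP-D3(BJ)/def2-SVP. For this saddle point the calculation finds a barrier in electronic energy above the separated molecules at ωB97M-V/def2-TZVP//B3LYP-D3(BJ)/def2-SVP in the gas phase that comes to 6.8 kcal/mol. On the height of the climb, the blind forecast of 9.0 kcal/mol for the barrier in electronic energy above the separated molecules at ωB97M-V/def2-TZVP//B3LYP-D3(BJ)/def2-SVP in the gas phase lies 2.2 kcal/mol over the calculated value. The descent to the ring appears as a reaction energy of -64.9 kcal/mol in electronic energy between the separate, relaxed molecules of the two sides at ωB97M-V/def2-TZVP//B3LYP-D3(BJ)/def2-SVP in the gas phase. The blind forecast of -38.0 kcal/mol for the reaction energy in electronic energy between the separate, relaxed molecules of the two sides at ωB97M-V/def2-TZVP//B3LYP-D3(BJ)/def2-SVP in the gas phase lies 26.9 kcal/mol over the calculated value.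

The same saddle point can be quoted in other kinds of energy. Zero-point energy is the vibrational energy that a molecule keeps even in its lowest state. With this term included, going from electronic energy to electronic energy with zero-point energy at B3LYP-D3(BJ)/def2-SVP in the gas phase moves the barrier, counted from the separated molecules, by 0.7 kcal/mol, which counts as about the same. For the next kind, going from electronic energy to enthalpy at B3LYP-D3(BJ)/def2-SVP in the gas phase moves the barrier, counted from the separated molecules, by 0.2 kcal/mol, which counts as about the same. The free energy is another matter: going from electronic energy to free energy (harmonic, 1 atm) at B3LYP-D3(BJ)/def2-SVP in the gas phase raises the barrier, counted from the separated molecules, by 9.1 kcal/mol. At the level of the convention this kind of count yields a barrier in free energy (harmonic, 1 atm) above the separated molecules at ωB97M-V/def2-TZVP//B3LYP-D3(BJ)/def2-SVP in the gas phase that comes to 15.9 kcal/mol. Treating the low modes after Grimme leaves a barrier in free energy (low modes after Grimme, 1 atm) above the separated molecules at ωB97M-V/def2-TZVP//B3LYP-D3(BJ)/def2-SVP in the gas phase that comes to 16.2 kcal/mol, and the change of standard state leads to a barrier in free energy (low modes after Grimme, 1 M) above the separated molecules at ωB97M-V/def2-TZVP//B3LYP-D3(BJ)/def2-SVP in the gas phase that comes to 14.3 kcal/mol.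

There remains the starting point of the count. The two partners form a complex ahead of the saddle point, and from it the computed climb is a barrier in electronic energy above the complex of the two partners at ωB97M-V/def2-TZVP//B3LYP-D3(BJ)/def2-SVP in the gas phase that comes to 8.5 kcal/mol. In free energy the same zero gives a barrier in free energy (harmonic, 1 atm) above the complex of the two partners at ωB97M-V/def2-TZVP//B3LYP-D3(BJ)/def2-SVP in the gas phase that comes to 11.0 kcal/mol. As to the distance between the two zeros at the level of the geometry, counted from the complex of the two partners the barrier in electronic energy at B3LYP-D3(BJ)/def2-SVP in the gas phase is 3.0 kcal/mol higher than counted from the separated molecules. Keep basis-set superposition in mind: with a double-zeta basis, partners that sit close use each other's basis functions, so the complex and the saddle point both come out a few kcal/mol too low relative to the separated molecules.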